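Question: how high is the barrier, and what does the transition state look like, when the alkoxide `CC(C)(C)[O-:5]` displaces bromide from the allylic bromide `C/C=C/[CH2:1][Br:9]`?

The forecaster could see the two drawn structures, the list of bonds that change, the level of theory and the medium; it could see no energy, no length and no charge from the calculation. The drawings show an oxygen with a formal negative charge on a carbon that carries three methyl groups, and a methylene carbon, C1, that is bonded to bromine and sits next to a carbon-carbon double bond. In the reaction O5-C1 forms and C1-Br9 breaks, giving the ether `C/C=C/[CH2:1][O:5]C(C)(C)C` and free bromide. To fix the names, partner A is `CC(C)(C)[O-:5]`, which bears O5, and partner B is `C/C=C/[CH2:1][Br:9]`, which bears C1 and Br9.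

The forecaster reasoned that the neighbouring double bond would spread the positive charge building at the methylene carbon and should make the substitution easier than at a saturated primary bromide. It thought that the three methyl groups around the oxygen would push the barrier up again compared with a small alkoxide. The forecaster argued that the encounter complex of ion and dipole should be only weakly bound in a polar continuum, and it expected a clearly positive barrier from the separated reactants. For the geometry, the forecaster assumed that both partial bonds would be stretched well beyond their equilibrium values. It expected the carbon-bromine bond to be substantially extended and the carbon-oxygen bond to be well on its way to forming. The forecaster judged that the transition state would be central.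

Geometry comes before energy. In the optimised saddle point the forming bond appears as O5-C1 at 2.58 Å at the transition state, against O5-C1 at 1.43 Å at the product end of the path. The blind forecast of 2.05 Å for O5-C1 at the transition state came out 0.53 Å too short. The breaking bond starts with C1-Br9 at 2.04 Å at the reactant end of the path, and the saddle point has C1-Br9 at 2.29 Å at the transition state. On this second distance, the forecast of 2.45 Å for C1-Br9 came out 0.16 Å too long.

How far have the bonds changed electronically? A convention is needed here: charges are IAO charges and bond orders are Wiberg bond orders in the IAO basis, at B3LYP-D3(BJ)/ma-def2-SVP (with p functions on hydrogen). The saddle point carries an O5-C1 bond order of 0.14 at the transition state and a C1-Br9 bond order of 0.61. Expressed as progress, the two forming and breaking bonds have made 21% of their change in bond order on average. The leaving atom goes from Br9 with a charge of -0.21 e at the reactant end of the path to Br9 with a charge of -0.47 e at the transition state, while the attacking atom goes from O5 with a charge of -0.97 e at the reactant end of the path to O5 with a charge of -0.91 e at the transition state. As to where the saddle point lies on the path, the blind forecast that the transition state would be central does not hold: the transition state is early.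

Now the energies, for which the convention is this: barriers are counted from the separated molecules; the geometries were optimised in that medium too; unless something else is named they are given in electronic energy, in a conductor-like polarizable continuum model of acetonitrile, at B3LYP-D3(BJ)/def2-TZVP//B3LYP-D3(BJ)/ma-def2-SVP (with p functions on hydrogen). Splitting the climb into its parts at the geometry level, the 0.0 kcal/mol of electronic energy to distort partner A, the 4.4 kcal/mol of electronic energy to distort partner B and the electronic interaction energy of -2.6 kcal/mol between them add up to the barrier of 1.8 kcal/mol in electronic energy above the separated molecules at B3LYP-D3(BJ)/ma-def2-SVP (with p functions on hydrogen) in a conductor-like polarizable continuum model of acetonitrile. The reaction as a whole has a reaction energy of -50.9 kcal/mol in electronic energy between the separate, relaxed molecules of the two sides at B3LYP-D3(BJ)/def2-TZVP//B3LYP-D3(BJ)/ma-def2-SVP (with p functions on hydrogen) in a conductor-like polarizable continuum model of acetonitrile. With the triple-zeta single point the calculation arrives at a barrier in electronic energy above the separated molecules at B3LYP-D3(BJ)/def2-TZVP//B3LYP-D3(BJ)/ma-def2-SVP (with p functions on hydrogen) in a conductor-like polarizable continuum model of acetonitrile that comes to 0.2 kcal/mol. The blind forecast of 13.0 kcal/mol for the barrier in electronic energy above the separated molecules at B3LYP-D3(BJ)/def2-TZVP//B3LYP-D3(BJ)/ma-def2-SVP (with p functions on hydrogen) in a conductor-like polarizable continuum model of acetonitrile came out 12.8 kcal/mol too high.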